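`Clc1cccc([N:4]=[N+:7]=[N-:5])c1.N#CC[CH:9]=[CH2:3]`

Two bonds have to be made: N4-C9 and N5-C3, in the step `Clc1cccc([N:4]=[N+:7]=[N-:5])c1.N#CC[CH:9]=[CH2:3]>>N#CC[C@@H:9]1[N:4](c2cccc(Cl)c2)[N:7]=[N:5][CH2:3]1`. I read the left side. The azide is a chain of three nitrogens. N4 carries the aryl ring, and the chlorine stands meta to N4 on that ring. N7 is the middle nitrogen, with the formal plus charge. N5 is the terminal nitrogen, with the formal minus charge. I read the partner next. C9 and C3 are the two alkene carbons. C9 carries one hydrogen and the chain that ends in the cyano group. C3 is the methylene end.

Now the right side. The product has a five-membered ring. Its atoms are N4, N7, N5, C3 and C9. N7 and N5 are formally neutral there. N7 gets no new partner. N4 and C9 are neighbours in the ring, so the aryl ring and the chain stand on adjacent ring atoms. N5 and C3 are neighbours as well. C9-C3 drops to a single bond. N4-N7 drops to a single bond. The cyano group and the chlorine are drawn alike on both sides. I commit to that reading. The step drawn here, read from left to right, is a 1,3-dipolar cycloaddition of an azide to an alkene.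

I fix my terms now. The level is B3LYP-D3(BJ)/def2-SVP in the gas phase, the energies are given in electronic energy and a barrier is counted from the complex of the two partners, unless something else is named. By bond order is meant the Wiberg bond order in the IAO basis, by charge the IAO charge. I go along the path from the reactant end.

Where does the transition state lie? The transition state is reached at 45% of the stretch of the path in which the bonds change. How high does it stand? In the calculation I find a barrier that comes to 18.8 kcal/mol in electronic energy above the complex of the two partners at B3LYP-D3(BJ)/def2-SVP in the gas phase. Beside it stands a barrier that comes to 23.7 kcal/mol in electronic energy above the complex of the two partners at ωB97M-V/def2-TZVP//B3LYP-D3(BJ)/def2-SVP in the gas phase. Is this transition state early or late? Early or late is judged here by the bond orders: on average the two forming bonds have come 37% of their way at the transition state (early under 40%, late over 60%), which makes it early; the place on the way, in per cent of the stretch, is a second measure. Along the path the bonds change in one stage.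

I turn to the atoms, N4 with C9 and N5 with C3. Once 49% of the stretch of the path in which the bonds change lies behind, the electronic energy at B3LYP-D3(BJ)/def2-SVP in the gas phase has come to 18.7 kcal/mol above the complex of the two partners; N4-C9 measures 2.14 Å (bond order 0.36), N5-C3 measures 2.02 Å (0.47). I hold on to the same pairs, N4-C9 and N5-C3. Once 96% of that stretch lies behind, the energy has come to -10.5 kcal/mol; N4-C9 measures 1.64 Å (bond order 0.86), N5-C3 measures 1.53 Å (0.96). At 96% of that stretch the path is not yet at its end: the energy there lies 10.1 kcal/mol above the minimum at the product end of the path. I write down a reaction energy of -20.6 kcal/mol in electronic energy between the minima at the two ends of the path at B3LYP-D3(BJ)/def2-SVP in the gas phase.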